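In `C/[N:7]=[C:3](\c1ccoc1)[O:5][c:4]1ccccc1>>C[N:7]([C:3](c1ccoc1)=[O:5])[c:4]1ccccc1`, the carbon C3 of the reactant bears three groups: a furan ring, attached through a ring carbon that has no bond to the ring oxygen; the oxygen O5; and the nitrogen N7, joined to C3 by a double bond. O5 links C3 to C4, a carbon of a phenyl ring, and N7 carries a methyl group as its second substituent. The step drawn here, read from left to right, is a Chapman rearrangement. The reactant is an aryl imidate, with a five-membered furan ring and a six-membered phenyl ring as its two rings. Four atoms carry all the changes: C3, C4, O5 and N7. C4 is the point at which the phenyl ring is attached, and it is the atom that changes partner: C4-O5 breaks and C4-N7 forms, so the phenyl ring passes from oxygen to nitrogen within one molecule. No atom enters or leaves, and reactant and product are isomers. In the same step, C3-N7 drops to a single bond and O5-C3 rises to a double bond. The furan ring stays on C3 and the methyl group stays on N7. New in the product, a tertiary amide, are the C4-N7 bond and a carbonyl group at C3: N7 now bears the methyl group, the phenyl ring and C3, and O5 is bonded to C3 alone. Both barriers are electronic energies in the gas phase, counted from the reactant at its lowest located minimum, on geometries from B3LYP-D3(BJ)/def2-SVP. From B3LYP-D3(BJ)/def2-SVP to ωB97M-V/def2-TZVP this step's barrier goes from 40.2 kcal/mol to 40.7 kcal/mol: by +0.5 kcal/mol. That move has a median of +0.3 kcal/mol in its class (117 steps computed alike) and runs from -0.8 kcal/mol to +1.3 kcal/mol in eight of ten: this step lies inside that span. Between B3LYP-D3(BJ)/def2-SVP and ωB97M-V/def2-TZVP the class's median move is small, +0.3 kcal/mol: on a next step of this class computed alike it is the allowance that counts: 1.1 kcal/mol around the barrier at B3LYP-D3(BJ)/def2-SVP with the median added, as in eight of ten or more of these steps. This step's own sum, 40.5 kcal/mol, misses its barrier at ωB97M-V/def2-TZVP by 0.2 kcal/mol: within the allowance; taken as it is, the barrier at B3LYP-D3(BJ)/def2-SVP misses that at ωB97M-V/def2-TZVP by 0.5 kcal/mol; this step is one of the 117 steps counted.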